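Start from the drawing, `CC[CH:6]([OH:7])[CH2:1][CH3:8]>>CC[CH:6]=[O:7].[CH2:8]=[CH2:1].[H][H]`: C6 carries a hydroxyl group (O7 with H7), one hydrogen and an ethyl group, its fourth bond goes to the methylene carbon C1, and next along sits the methyl carbon C8, with H8 as one of its three hydrogens.

Sorted by what happens to the bonds, this step stands with steps that start from one molecule, from two public data sets, recomputed alike, in which likewise a hydrogen-hydrogen bond forms, a carbon-carbon bond breaks, a carbon-hydrogen bond breaks, a hydrogen-oxygen bond breaks, a carbon-carbon single bond becomes a double bond and a carbon-oxygen single bond becomes a double bond. Of a structure only the changing bonds, and which of them have an atom in common, decide on membership; 8 non-hydrogen atoms is the largest member's size.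

Reading the species: the reactant is a five-carbon alcohol with its hydroxyl group on the middle carbon, and one molecule of it gives three, propanal, ethene and dihydrogen. Three bonds break: O7-H7 at the alcohol end, C8-H8 at the methyl end, and C6-C1 between the two. One bond forms, H7-H8, joining a hydrogen taken from oxygen to a hydrogen taken from carbon. C6-O7 rises to a double bond, and C1-C8 rises to a double bond. At the saddle point the reacting atoms form a ring of six atoms, O7, H7, H8, C8, C1 and C6. What is new on the product side: C6 now bears a carbonyl oxygen with no hydrogen on it, C1 and C8 are the two methylene ends of ethene, and H7 and H8 leave as a molecule of their own.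

The geometries come from B3LYP-D3(BJ)/def2-SVP; the barriers, electronic energies in the gas phase, count from the minimum at the reactant end of the path. From B3LYP-D3(BJ)/def2-SVP to ωB97M-V/def2-TZVP this step's barrier goes from 81.8 kcal/mol to 90.3 kcal/mol: by +8.5 kcal/mol. Eight of ten of the 42 steps of its class computed alike show a move between +7.9 kcal/mol and +10.5 kcal/mol, with a median of +9.6 kcal/mol: this step lies inside that span. With the median of the class added, the barrier at B3LYP-D3(BJ)/def2-SVP met the one at ωB97M-V/def2-TZVP within 1.7 kcal/mol in eight of ten or more of the counted steps; the same sum and allowance serve for a next step computed alike. If nothing is added, this step's barrier at B3LYP-D3(BJ)/def2-SVP is 8.5 kcal/mol off the one at ωB97M-V/def2-TZVP; once the median is added the distance is 1.1 kcal/mol (the sum: 91.4 kcal/mol): within the allowance. This step is itself among the 42 steps counted.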